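At the reactant end of the path lies an open chain, and the whole step as drawn is `C[CH2:2][CH2:8]/[N:4]=[N:7]\N>>C[CH2:2][N:4]([N:7]=[NH2+])[CH2-:8]`. Read along the reactant from its left end: a methyl group sits on C2, C2 is bonded to C8, C8 is bonded to N4, N4 carries a double bond to N7, and N7 holds a terminal nitrogen. No atom in this structure bears a formal charge.

The product side is drawn differently. There C2 stands on N4, C8 is a methylene end with a formal negative charge, and the terminal nitrogen has a double bond to N7 and a formal positive charge. Between the two sides, the new bond C2-N4 forms, C8-C2 breaks, and N7-N4 drops to a single bond. C8 stays attached to N4, so the ethyl group made of C2 and its methyl group moves from C8 to N4. In the calculation, the transition state holds C2, C8 and N4 in a ring of three atoms, and N7-N4 lies outside that ring.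

Energies are given in electronic energy at B3LYP-D3(BJ)/def2-SVP in the gas phase, unless something else is named, and a barrier is counted from the minimum at the reactant end of the path, and by bond order is meant the Wiberg bond order in the IAO basis. With those conventions in place, the two bonds to watch are C2-N4 and C8-C2. What lengths and bond orders do they have on the way up from the reactant end? At 51% of the stretch of the path in which the bonds change the electronic energy at B3LYP-D3(BJ)/def2-SVP in the gas phase is 79.0 kcal/mol above the minimum at the reactant end of the path, with C2-N4 at 2.07 Å (bond order 0.31), C8-C2 at 2.30 Å (0.47).

The saddle point is the structure with the ring of C2, C8 and N4. Where on the path does the transition state lie? The transition state comes at 55% of the stretch of the path in which the bonds change.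

How high above the reactant end does it stand? The climb to it comes out as a 79.4 kcal/mol barrier in electronic energy above the minimum at the reactant end of the path at B3LYP-D3(BJ)/def2-SVP in the gas phase. Beside it stands an 83.9 kcal/mol barrier in electronic energy above the minimum at the reactant end of the path at ωB97M-V/def2-TZVP//B3LYP-D3(BJ)/def2-SVP in the gas phase.

How far have the bond changes come at the transition state, counted over all the bonds that change? Judged by how far the bond changes have come at the transition state, 49% on average (under 40% early, over 60% late), the transition state is central; the per cent of the stretch says where it lies on the way, which is another measure. The path runs in one stage.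

Past the saddle point, the bonds to look at are again C2-N4 and C8-C2, and with them the atom N4 that receives C2. At 97% of the stretch of the path in which the bonds change the electronic energy at B3LYP-D3(BJ)/def2-SVP in the gas phase is 49.1 kcal/mol above the minimum at the reactant end of the path, with C2-N4 at 1.66 Å (bond order 0.86), C8-C2 at 2.39 Å (0.03). The point at 97% of that stretch is not the path's end: its energy stands 29.7 kcal/mol above the minimum at the product end of the path. The calculation arrives at a 19.4 kcal/mol reaction energy in electronic energy between the minima at the two ends of the path at B3LYP-D3(BJ)/def2-SVP in the gas phase.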